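Let me start with the drawing: `CC(=O)/[CH:7]=[N+:4](/C)[O-:8].CC(=O)OC[C:9]#[C:6]C>>CC(=O)OC[C:9]1=[C:6](C)[O:8][N:4](C)[C@H:7]1C(C)=O`. C7 carries a hydrogen and an acetyl group, and it is double-bonded to N4. N4 holds a methyl group and O8, with a positive formal charge on N4 and a negative one on O8. On the other partner, C6 bears a methyl group. C9 bears a methylene group, and that methylene carries the acetate ester through its oxygen. Each end of the triple bond has a carbon substituent.

As drawn, from left to right, this step is a 1,3-dipolar cycloaddition of a nitrone to an alkyne.

The labels tell me what has to happen. C7-C9 forms. O8-C6 forms. C7-N4 drops to a single bond. C9-C6 is triple on the left and double on the right. The product as drawn holds a ring of five atoms, with O8 bonded to N4.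

Now my questions. How high is the saddle point that joins these two molecules? From which starting point do I count it? How far does the number move when I change the level on the same geometries? And what happens when a continuum surrounds the molecules?

I need an energy now. Unless something else is named, an energy here is an electronic energy at ωB97M-V/def2-TZVP on geometries from B3LYP-D3(BJ)/def2-SVP in the gas phase and a barrier is counted from the separated molecules. I begin there: the calculation gives a barrier of 9.3 kcal/mol in electronic energy above the separated molecules at ωB97M-V/def2-TZVP//B3LYP-D3(BJ)/def2-SVP in the gas phase.

Next, the zero. The two partners also form a complex, and that minimum is a starting point of its own. The same saddle point carries a barrier of 19.9 kcal/mol in electronic energy above the complex of the two partners at ωB97M-V/def2-TZVP//B3LYP-D3(BJ)/def2-SVP in the gas phase.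

I check the gap between the two zeros on the geometry's own level too. Counted from the complex of the two partners the barrier in electronic energy at B3LYP-D3(BJ)/def2-SVP in the gas phase is 14.8 kcal/mol higher than counted from the separated molecules. One caution: in a basis of this size each partner borrows the other's basis functions once the two are close, which lowers the complex and the transition state by a few kcal/mol against the separated molecules (basis-set superposition).

I leave the zeros now and keep the geometries. On the geometries optimised at B3LYP-D3(BJ)/def2-SVP, the saddle point's and those of the minima on both sides, the barrier in electronic energy above the separated molecules in the gas phase comes to 4.7 kcal/mol at B3LYP-D3(BJ)/def2-SVP, 10.6 kcal/mol at ωB97X-D/6-311+G(d,p), 7.3 kcal/mol at ωB97X-D/def2-SVP, 13.0 kcal/mol at ωB97X-D/def2-TZVP and 9.3 kcal/mol at ωB97M-V/def2-TZVP.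

Now I set three of these against the geometry's own level, one by one. In electronic energy in the gas phase, the change from B3LYP-D3(BJ)/def2-SVP to ωB97X-D/def2-SVP//B3LYP-D3(BJ)/def2-SVP raises the barrier, counted from the separated molecules, by 2.6 kcal/mol. Next, in electronic energy in the gas phase, the change from B3LYP-D3(BJ)/def2-SVP to ωB97X-D/6-311+G(d,p)//B3LYP-D3(BJ)/def2-SVP raises the barrier, counted from the separated molecules, by 5.9 kcal/mol. Then, in electronic energy in the gas phase, the change from B3LYP-D3(BJ)/def2-SVP to ωB97X-D/def2-TZVP//B3LYP-D3(BJ)/def2-SVP raises the barrier, counted from the separated molecules, by 8.3 kcal/mol.

The last question is the continuum. There are two solvents, with two models for each. For the first solvent, at B3LYP-D3(BJ)/def2-SVP, in electronic energy, a conductor-like polarizable continuum model of toluene in place of the gas phase raises the barrier, counted from the separated molecules, by 3.3 kcal/mol. With its second model, at B3LYP-D3(BJ)/def2-SVP, in electronic energy, the SMD (solvation model based on density) continuum model of toluene in place of the gas phase raises the barrier, counted from the separated molecules, by 4.5 kcal/mol. Now the other solvent: at B3LYP-D3(BJ)/def2-SVP, in electronic energy, a conductor-like polarizable continuum model of acetonitrile in place of the gas phase raises the barrier, counted from the separated molecules, by 6.0 kcal/mol. And with its second model, at B3LYP-D3(BJ)/def2-SVP, in electronic energy, the SMD (solvation model based on density) continuum model of acetonitrile in place of the gas phase raises the barrier, counted from the separated molecules, by 6.9 kcal/mol.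

Where does the step lead? The step ends with a -36.7 kcal/mol reaction energy in electronic energy between the minima at the two ends of the path at B3LYP-D3(BJ)/def2-SVP in the gas phase. It also shows a -43.4 kcal/mol reaction energy in electronic energy between the minima at the two ends of the path at ωB97M-V/def2-TZVP//B3LYP-D3(BJ)/def2-SVP in the gas phase.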